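What the forecaster had: the two structures, the bonds that change, the level and the medium. What it lacked: every number of the calculation, from energies to lengths. Write the step down before anything else: `C[C:9](O)=[O:8].O=[C:7]([OH:4])[CH3:2]>>C[C:9](O)([OH:8])[CH3:2].O=[C:7]=[O:4]`. Partner A is `CC(=O)O`, which bears H4, C2, O4 and C7, and partner B is `CC(=O)O`, which bears O8 and C9. As drawn, the two partners are the same molecule, and only the labels tell them apart. In partner A the methyl carbon C2 is bonded to C7, C7 carries O4, and O4 carries H4. In partner B the carbonyl oxygen O8 is double-bonded to C9. C2-C9 forms and H4-O8 forms, while C7-C2 breaks and O4-H4 breaks. C7-O4 rises to a double bond, and C9-O8 drops to a single bond. The two products are `C[C:9]([CH3:2])(O)[OH:8]` and `O=[C:7]=[O:4]`. Going round the reacting atoms gives C2, C7, O4, H4, O8 and C9, a ring of six at the transition state.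

The forecaster pictured one partner handing over its methyl group and its proton in a single move. It reasoned that carbon would be a poor bridging atom. It thought C2 would have to pass through a pentacoordinate-like arrangement with a weak three-center interaction. The forecaster argued that a proton transfer with the same ring would need a lower barrier. It reasoned that an alkyl group shifted between two carbons would get little stabilization of its loose bonding. From there it guessed a figure for the barrier. It expected C2-C9 and C7-C2 both to be stretched at the transition state, with C7-C2 a little the shorter of the two. It reasoned that a strong carbon-carbon bond would be slow to break while the new bond was still long. The forecaster judged the step close to neutral in energy. It reasoned that losing a carbon-carbon bond and a carbonyl would be repaid by the stable carbon dioxide and the new bonds. It concluded that the transition state should be central.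

Now the calculation, geometry before energy. Start with the new carbon-carbon contact. The optimised structure has a C2-C9 distance of 2.20 Å at the transition state, against a C2-C9 distance of 1.53 Å at the product end of the path. The blind forecast of 2.15 Å for C2-C9 at the transition state is 0.05 Å shorter than the calculated value and counts as a hit.

Next, the bond that partner A gives up. Partner A enters with a C7-C2 distance of 1.52 Å at the reactant end of the path, and the optimised structure has a C7-C2 distance of 2.03 Å at the transition state. The forecast of 2.05 Å for C7-C2 is 0.02 Å longer than the calculated value and counts as a hit.

The transfer of H4 gets its own look. The saddle point structure shows an O4-H4 distance of 1.54 Å, against an O4-H4 distance of 0.98 Å at the reactant end of the path. For the oxygen receiving H4, the computed geometry has an H4-O8 distance of 1.02 Å at the transition state, against an H4-O8 distance of 0.97 Å at the product end of the path. The motion across the saddle point is worth a note too. The structure carries a single imaginary frequency of 621i cm-1. C7-C2 makes up 41% of the stretching of the four forming and breaking bonds in the imaginary mode, and C2-C9 makes up 30% of the stretching of the four forming and breaking bonds in the imaginary mode. O4-H4 makes up 24% of the stretching of the four forming and breaking bonds in the imaginary mode, and H4-O8 makes up 5% of the stretching of the four forming and breaking bonds in the imaginary mode.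

Then the height of the step. Energies are given in electronic energy at M06-2X/def2-TZVP//B3LYP-D3(BJ)/def2-SVP in the gas phase, unless something else is named, and a barrier is counted from the separated molecules. With the saddle point and the minima on both sides kept as optimised at B3LYP-D3(BJ)/def2-SVP, the barrier in electronic energy above the separated molecules in the gas phase comes to 60.4 kcal/mol at B3LYP-D3(BJ)/def2-SVP, 67.9 kcal/mol at ωB97M-V/def2-TZVP and 66.6 kcal/mol at M06-2X/def2-TZVP. The blind forecast of 62.0 kcal/mol for the barrier in electronic energy above the separated molecules at M06-2X/def2-TZVP//B3LYP-D3(BJ)/def2-SVP in the gas phase lies 4.6 kcal/mol under the calculated value.

From one end of the step to the other, the calculation has a reaction energy of -2.5 kcal/mol in electronic energy between the separate, relaxed molecules of the two sides at M06-2X/def2-TZVP//B3LYP-D3(BJ)/def2-SVP in the gas phase. Next, the cost of bending the two partners into their saddle point shapes. The electronic distortion energy of partner B at B3LYP-D3(BJ)/def2-SVP in the gas phase, 22.2 kcal/mol, is smaller than that of partner A, 133.6 kcal/mol. Set against this stands an electronic interaction energy of -95.3 kcal/mol between the two distorted partners at the transition state at B3LYP-D3(BJ)/def2-SVP in the gas phase.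

What about the orbitals of the two partners? The gap from the HOMO of partner A to the LUMO of partner B at B3LYP-D3(BJ)/def2-SVP, 7.7 eV, and the gap from the HOMO of partner B to the LUMO of partner A at B3LYP-D3(BJ)/def2-SVP, 7.8 eV, are about the same.

Last question: how far along is everything at the saddle point? The bond orders are of Wiberg's kind, in the IAO basis and the charges are IAO charges, at B3LYP-D3(BJ)/def2-SVP. Between the partners, partner A has taken up 0.08 e of charge at the transition state, and partner B has given up 0.08 e of charge at the transition state. For the two bonds at C2, the structure shows C2-C9 with a bond order of 0.39 at the transition state and C7-C2 with a bond order of 0.41. For the two bonds at H4, it shows H4-O8 with a bond order of 0.67 and O4-H4 with a bond order of 0.18. The path has a single stage. Along the path O4-H4 and H4-O8 change together. Along the path C2-C9 lags behind H4-O8. C2-C9 has covered 39% of the way to its product bond order at the transition state, and C7-C2 has covered 58% of the way to its product bond order. H4-O8 has covered 76% of the way to its product bond order, and O4-H4 has covered 80% of the way to its product bond order. On average the four forming and breaking bonds stand at 63% of their change in bond order. The blind forecast that the transition state would be central does not hold: the transition state is late.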